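Start with what the forecaster could see, and what not. It had the two drawn molecules, the list of bonds that change, and the shape asked for. It had no number from any calculation. You are in the same position for a moment, so look at the drawing: `FC(F)(F)/[CH:4]=[CH:5]/[CH:2]=[CH2:9].CC(=O)/[CH:7]=[CH:6]/Cl>>CC(=O)[C@H:7]1[C@H:4](C(F)(F)F)[CH:5]=[CH:2][CH2:9][C@@H:6]1Cl`. To fix the names, partner A is `[CH2:9]=[CH:2]/[CH:5]=[CH:4]/C(F)(F)F`, which bears C2, C4, C5 and C9, and partner B is `CC(=O)/[CH:7]=[CH:6]/Cl`, which bears C6 and C7. Which bonds are made? C9-C6 forms and C4-C7 forms, and a six-membered carbon ring results. Inside that ring C2-C5 rises to a double bond, while C2-C9, C4-C5 and C6-C7 drop to single bonds. The trifluoromethyl group stands on C4, the chlorine on C6 and the acetyl group on C7.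

How did the forecaster go on from there? The forecaster reasoned that the acetyl group pulls density from C6 through conjugation. It reasoned that the chlorine on C6 adds to that pull. The forecaster thought the trifluoromethyl group weakens the four-carbon partner as a donor. It expected the strongest donor site to be the unsubstituted end, C9. The bond from C9 to C6 should therefore be the shorter of the two new bonds at the saddle point. The bond from C4 to C7 was expected to be the longer one. On the barrier, the forecaster argued that two molecules must be organised into one. It reasoned that the trifluoromethyl group would offset the help from the acetyl group and the chlorine. The exo arrangement was thought to cost something as well. As for the look of the saddle point, the forecaster pictured a central transition state.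

Now to the calculation, beginning with geometry. The reacting atoms form a ring of six at an exo saddle point, with the acetyl carbonyl s-cis to the C6-C7 double bond, and the path runs in one stage. How close are C9 and C6 there? The optimised structure has a C9-C6 distance of 2.09 Å at the transition state. On this contact, the forecast of 2.12 Å for C9-C6 came out 0.03 Å too long, which counts as a hit. And the other new bond? There you find a C4-C7 distance of 2.43 Å. The forecast of 2.38 Å for C4-C7 came out 0.05 Å too short, which counts as a hit.

How far have these bonds come? A word on the measures before you read them: the charges are IAO charges and the bond orders are of Wiberg's kind, in the IAO basis, at B3LYP-D3(BJ)/def2-SVP. By these measures C9-C6 has covered 43% of the way to its product bond order at the transition state, and C4-C7 has covered 29% of the way to its product bond order. Over the pair, the two forming bonds have made 36% of their change in bond order on average. Concerning the position of the saddle point along the path, the blind forecast that the transition state would be central does not hold: this is an early transition state.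

What remains is the height of the climb. You need the convention for energies at this point: unless something else is named, an energy here is a free energy (low modes after Grimme, 1 atm) at ωB97M-V/def2-TZVP on geometries from B3LYP-D3(BJ)/def2-SVP in the gas phase, and a barrier is counted from the separated molecules. Where does the electronic part of the barrier come from? In the calculation the 20.6 kcal/mol of electronic energy to distort partner A, the 13.0 kcal/mol of electronic energy to distort partner B and the electronic interaction energy of -22.5 kcal/mol between them add up to the barrier of 11.1 kcal/mol in electronic energy above the separated molecules at B3LYP-D3(BJ)/def2-SVP in the gas phase. For the free energy, the computed result is a 35.1 kcal/mol barrier in free energy (low modes after Grimme, 1 atm) above the separated molecules at ωB97M-V/def2-TZVP//B3LYP-D3(BJ)/def2-SVP in the gas phase. Set against that value, the blind forecast of 29.0 kcal/mol for the barrier in free energy (low modes after Grimme, 1 atm) above the separated molecules at ωB97M-V/def2-TZVP//B3LYP-D3(BJ)/def2-SVP in the gas phase came out 6.1 kcal/mol too low.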